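Notes to self on this ring contraction, `C[c:1]1o[nH:5][c:3](=[O:9])[c:2]1C>>C[C:1]1([C:2](C)=[C:3]=[O:9])O[NH:5]1`. Start from what is drawn. The reactant `C[c:1]1o[nH:5][c:3](=[O:9])[c:2]1C` is a five-membered ring. C1 carries a methyl group and sits next to the ring oxygen. C2 carries the other methyl group and lies between C1 and C3. C3 bears the exocyclic oxygen O9 and is bonded to N5, which has a hydrogen and is itself bonded to the ring oxygen. In the product `C[C:2](=[C:3]=[O:9])[C:1]1(C)[NH:5]O1` N5, C1 and the ring oxygen make a three-membered ring, and the chain C2, C3, O9 hangs off C1 as a cumulated unit. As drawn, N5-C1 forms and N5-C3 breaks. The bond from nitrogen to the ring oxygen stays as it is on both sides of the arrow.

What would one say from the structures alone? The forecaster reasoned that the step destroys the conjugation of nitrogen with the carbonyl group and the delocalisation around the ring. It reasoned that a small ring and a cumulated unit are costly to make, so the transition state should look like the product. The forecaster inferred that the rupture at C3 would run ahead of the closure at C1, with the nitrogen expected to swing over and bond only toward the end. The forecaster thought that nothing offers a resting point on the way, since the nitrogen would stay attached to the ring oxygen throughout, so a single continuous event was expected. For the height, the forecaster assumed that a small reverse barrier would sit atop the reaction energy.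

Now the path itself. Two conventions before anything else: energies are given in electronic energy at B3LYP-D3(BJ)/def2-SVP in the gas phase, unless something else is named, and a barrier is counted from the minimum at the reactant end of the path. Also, by bond order is meant the Wiberg bond order in the IAO basis, by charge the IAO charge.

Near the reactant end the thing to look at is where N5 stands relative to its old and its new carbon partner: 4% into the stretch of the path in which the bonds change, the electronic energy at B3LYP-D3(BJ)/def2-SVP in the gas phase stands at 22.9 kcal/mol above the minimum at the reactant end of the path; N5-C1 is 2.19 Å long (bond order 0.05), N5-C3 is 1.56 Å long (0.94).

Next I want the region around the top of the profile, again looking at the two bonds to nitrogen. Just beyond the summit, 75% into that stretch the energy stands at 87.9 kcal/mol; N5-C1 is 1.89 Å long (bond order 0.54), N5-C3 is 2.43 Å long (0.14).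

Where exactly is the summit? In the calculation the transition state comes at 72% of the stretch of the path in which the bonds change. On its position: the blind forecast that the transition state would be late holds: judged by how far the bond changes have come, the transition state is late.

Which of the two bonds to nitrogen moves when? N5-C3 reaches half of its change at 40% of the stretch of the path in which the bonds change, and N5-C1 reaches half of its change at 73% of that stretch. As for the sequence, the blind forecast that N5-C3 would change before N5-C1 along the path holds: along the path N5-C3 changes before N5-C1.

Is there any break in the course of events? The forecast that the path would run in one stage holds: along the path the bonds change in one stage.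

Finally, how high is the climb? The profile tops out with an 88.3 kcal/mol barrier in electronic energy above the minimum at the reactant end of the path at B3LYP-D3(BJ)/def2-SVP in the gas phase. A single-point energy on the same geometries yields an 87.1 kcal/mol barrier in electronic energy above the minimum at the reactant end of the path at ωB97M-V/def2-TZVP//B3LYP-D3(BJ)/def2-SVP in the gas phase. Concerning the height, the blind forecast of 52.0 kcal/mol for the barrier in electronic energy above the minimum at the reactant end of the path at B3LYP-D3(BJ)/def2-SVP in the gas phase lies 36.3 kcal/mol under the calculated value.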